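The first reaction is drawn as `C[C@H]1C[CH2:9]/[C:8]1=[N:13]\[OH:11]>>C[C@@H](C[CH3:9])[C:8]#[N+:13][O-:11]`, and the second reaction as `N1O[CH:2]([OH:1])[N:7]=[CH:12]1>>N1O[CH:2]=[N:7][CH:12]1[OH:1]`. Which barrier stands higher in free energy, that of the opening of a four-membered ring oxime to an open-chain nitrile oxide or that of the shift of a hydroxyl group from one carbon to another across a five-membered ring, and how far apart do the two lie?

Start with the first reaction. Its starting material is a cyclobutane ring with an oxime on it. Going round the ring, there is C8, then C9, which is a plain methylene, then a second methylene, then a carbon bearing a methyl group, which closes back onto C8. C8 is the oxime carbon. It is double bonded to N13, N13 carries O11, and O11 carries H11, giving the oxime its hydroxyl group. The other hydrogens of the molecule sit on the methyl group and on the ring carbons.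

Now the other side of the arrow. The ring is gone. The product is an open chain with a nitrile oxide at its head: C8 is drawn with a triple bond to N13, N13 carries a formal plus charge, and O11 carries a formal minus charge. C8 is bonded to the methyl-bearing carbon, and that carbon now also bears an ethyl arm. C9 is the tip of the arm: it has picked up H11 and become a methyl group.

The bond changes can be read straight off the labels. C9-H11 forms. C9-C8 breaks, which opens the ring. O11-H11 breaks, and H11 moves across to C9. One bond forms and two break. The drawing also takes the link between C8 and N13 from double to triple. At the transition state the reacting atoms C9, C8, N13, O11 and H11 form a ring of five atoms. What is new at the end is the nitrile oxide group, the open chain and a terminal methyl group. What has gone is the four-membered ring and the oxime hydroxyl.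

The second reaction has a different look altogether. Its starting material is a five-membered ring holding two carbons, two nitrogens and one oxygen. Going round, there is C2, N7, C12, then an unlabelled nitrogen bearing a hydrogen, then an unlabelled ring oxygen that closes back onto C2. C2 bears a hydrogen and the hydroxyl group, whose oxygen is O1. C12 bears a hydrogen and is double bonded to N7.

On the product side the same five ring atoms stand in the same sequence, and O1 with its hydrogen now sits on C12. C12-O1 forms and C2-O1 breaks. C12-N7 drops to a single bond, and C2-N7 rises to a double bond. The hydrogens on C2, C12, the ring nitrogen and O1 all stay on the atoms that carry them. At the transition state the reacting atoms C2, N7, C12 and O1 form a ring of four atoms.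

Both drawings show something moving between two atoms: a hydrogen in the first reaction, a hydroxyl group in the second. Every atom on the left of each arrow turns up on the right. The differences are plain as well: a carbon ring that opens in the first reaction, a ring of carbon, nitrogen and oxygen that stays closed in the second; a nitrile oxide with formal charges at the end of the first, a neutral ring at the end of the second.

Now put the two drawings next to each other: in the first reaction a hydrogen is among the atoms whose bonds form or break, in the second reaction none is; both start from one molecule and end as one; the two are paired because their electronic barriers lie within 5.0 kcal/mol, their heavy atoms within three, they share no molecule and are not of one class.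

All barriers here stand at ωB97M-V/def2-TZVP on geometries from B3LYP-D3(BJ)/def2-SVP in the gas phase; each barrier is counted from the minimum at the reactant end of the path. Temperature 298.15 K; zero-point and thermal terms from a frequency calculation at B3LYP-D3(BJ)/def2-SVP. From electronic energy to free energy, the first reaction's barrier in kcal/mol reads 61.6 (electronic energy), 58.0 (zero-point energy added), 57.8 (enthalpy), 58.4 (free energy, harmonic, 1 atm), 58.3 (free energy, low modes after Grimme, 1 M). For the second reaction, in kcal/mol: 62.4 in electronic energy, 60.4 with zero-point energy, 60.2 as an enthalpy, 60.7 as a free energy (harmonic, 1 atm), 60.7 as a free energy (low modes after Grimme, 1 M). From 1 atm to 1 M neither free-energy barrier moves: in each reaction one species becomes one saddle point. Apart from the standard state, the last step moves the first reaction's barrier by -0.1 and the second's by 0.0 kcal/mol: the low modes' treatment after Grimme.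

The two barriers, within 1.0 kcal/mol of each other in electronic energy, lie 2.4 kcal/mol apart in free energy (low modes after Grimme, 1 M), the second reaction's the higher. Zero-point energy changes the first reaction's barrier less the second's by -1.6, the step to enthalpy by 0.0, the step to free energy by +0.1 and the last step by -0.1 kcal/mol: -1.6 kcal/mol in all, from -0.8 kcal/mol in electronic energy to -2.4 kcal/mol in free energy (low modes after Grimme, 1 M); a plus raises the first reaction's barrier against the second's. No other step moves the gap as far as zero-point energy does; that step leads in 74 of every 100 pairs of this kind (a hydrogen at the changing bonds in one reaction alone; both from one molecule to one) chosen as this one is, computed alike, in which one step leads at all. With zero-point energy the first reaction's barrier changes by -3.6 and the second reaction's by -2.0 kcal/mol: the lower step is the first reaction's.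

O11-H11 breaks in the oxime hydroxyl, on the nitrogen that stands outside the four-membered ring. Before anything changes the first reaction has nine bonds to hydrogen as drawn, the second four. The first reaction has nine modes above 2,500 cm-1 in the reactant and eight at the saddle point; the second has four and four; in both the first count equals the number of bonds to hydrogen atoms; in the first reaction one bond to hydrogen breaks, O11-H11, and one such mode is missing at the saddle point; in the second reaction none breaks and none is missing. The modes above 2,500 cm-1 move the first reaction's barrier by -5.3 and the second's by +0.3 kcal/mol: the first reaction's part is the lower; all other modes together move the first's by +1.7 and the second's by -2.3 kcal/mol. The zero-point step is the lower where a hydrogen is among the atoms whose bonds form or break, as in 79 of 100 pairs of this kind; here every pair of the kind is counted, whichever step leads, and only the two zero-point steps are compared. The modes above 2,500 cm-1 are the stretches of the bonds to hydrogen; in the first reaction the hydrogen whose bond breaks has no such stretch at the saddle point, and that stretch's zero-point energy comes off the barrier; all other modes together close again 4.0 kcal/mol of the gap of 5.6 kcal/mol that the modes above 2,500 cm-1 put between the two zero-point steps.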